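Let us begin with what is drawn. The reactant is `C[C:7](=[C:6]=O)[CH2:4][C:1](=O)O`. C7 bears a methyl group, it is double-bonded to C6, and C6 in turn carries a doubly bonded oxygen. The third neighbour of C7 is the methylene carbon C4, and C4 holds the carboxylic acid carbon C1. Four carbons matter to us: C1, C4, C7 and C6.

We have two channels on the board, and they share one event. In both, C4-C1 breaks. In channel 2, written `C[C:7](=[C:6]=O)[CH2:4][C:1](=O)O>>C[C:7]([C:6](=O)[C:1](=O)O)=[CH2:4]`, C1-C6 forms, C4-C7 rises to a double bond and C7-C6 drops to a single bond. The product `C=C(C)C(=O)C(=O)O` is an open chain. In channel 1, written `C[C:7](=[C:6]=O)[CH2:4][C:1](=O)O>>C[C:7]1([C:1](=O)O)[C:6](=O)[CH2:4]1`, C1-C7 forms and C4-C6 closes, while C7-C6 drops to a single bond. The product `C[C:7]1([C:1](=O)O)[CH2:4][C:6]1=O` holds a three-membered ring made of C7, C6 and C4. In each channel the reacting atoms form a ring of four atoms at the transition state.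

What would one say from the drawings alone? The forecaster reasoned that in channel 2 the acid group would land on a carbon eager to receive it. It thought that the developing conjugation of the open keto acid should help that saddle point as well. For channel 1 the forecaster argued that two bonds must form while one breaks, and that the awkward geometry of bridging and ring closure should be felt at the saddle point. It judged the small-ring ketone to be a poor destination beside the open chain, and it expected the barrier to show that. The forecaster expected that channel 2 would have the clearly lower barrier, by a wide margin.

Before any energy, our convention: unless something else is named, an energy here is an electronic energy at B3LYP-D3/TZVP in the gas phase, and a barrier is counted from the reactant as the data set optimised it on its own. The energies are the RGD1 data set's own, at B3LYP-D3/TZVP; the set assigned each saddle point to its reaction with a trained classifier and reports no path followed from any of them at a DFT level; bond orders and charges are ours, at B3LYP-D3(BJ)/def2-SVP on the data set's geometries. On which barrier lies below: the blind forecast that channel 2 would have the lower barrier holds: the barrier in electronic energy at B3LYP-D3/TZVP in the gas phase (above the reactant as the data set optimised it on its own) on channel 1, 79.4 kcal/mol, is higher than that on channel 2, 72.7 kcal/mol. As for the size of the gap, the blind forecast of 15.0 kcal/mol for the gap by which channel 2 would lie below the other, both barriers taken in electronic energy at B3LYP-D3/TZVP in the gas phase (above the reactant as the data set optimised it on its own), came out 8.3 kcal/mol too large.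

Now we look at each saddle point in turn. For channel 2 the optimised structure shows lengths of 2.07 Å for C1-C6 and 2.09 Å for C4-C1 at the transition state of channel 2. A word on our yardstick: bond orders are Wiberg bond orders in the IAO basis, at B3LYP-D3(BJ)/def2-SVP on the data set's geometries. With that in hand, on average the two forming and breaking bonds stand at 48% of their change in bond order at the transition state of channel 2. The two sides of this channel are separated by a reaction energy on channel 2 of 3.1 kcal/mol in electronic energy at B3LYP-D3/TZVP in the gas phase (between the molecules of the two sides, each as the data set optimised it on its own).

For channel 1 we find lengths of 1.58 Å for C4-C6 and 1.75 Å for C1-C7 and 1.63 Å for C4-C1 at the transition state of channel 1. Among these distances, C4-C6 at the transition state of channel 1, 1.58 Å, is shorter than C1-C7, 1.75 Å. In bond order, on average the three forming and breaking bonds stand at 54% of their change in bond order at the transition state of channel 1. How do the three bonds stand against one another in that one picture? At the transition state of channel 1, C4-C1 is less advanced than C4-C6, and at the transition state of channel 1, C1-C7 is further along than C4-C1. This channel comes with a reaction energy on channel 1 of 17.8 kcal/mol in electronic energy at B3LYP-D3/TZVP in the gas phase (between the molecules of the two sides, each as the data set optimised it on its own).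

Next, the two saddle points side by side. On position, the transition state is central in both channels. On how evenly the bonds share the change, the synchronicity at the transition state of channel 1, 0.73, is smaller than that at the transition state of channel 2, 0.81.

That leaves what we can say of the fork itself. In the calculation, the barrier in electronic energy at B3LYP-D3/TZVP in the gas phase (above the reactant as the data set optimised it on its own) of channel 2 lies 6.7 kcal/mol below that of channel 1. No winner is named among these channels: the data set holds further channels from this reactant that are not told here.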